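What happens to the atoms in this step, and what correction does its barrier carry?

Begin with the drawing, where labels mark the reacting atoms: `CC(=O)[N-:1][N+:5](C)=[CH2:3].COC[CH:4]=[CH2:7]>>COC[C@H:4]1[N:1](C(C)=O)[N:5](C)[CH2:3][CH2:7]1`. As drawn, from left to right, this step is a 1,3-dipolar cycloaddition of an azomethine imine to an alkene.

The azomethine imine has N1, N5 and C3 in a row. N1 carries the formal negative charge and bears an acetyl group, whose carbonyl carbon is attached directly to N1. N5 carries the formal positive charge and bears a methyl group. C3 is a methylene end, doubly bonded to N5. In the alkene, the double bond joins C4 and C7. C4 bears one hydrogen and a methoxymethyl group, whose oxygen stands one carbon away from C4. C7 is a methylene end with no substituent.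

Two bonds form: C3-C7 joins the methylene end of the azomethine imine to the methylene end of the alkene, and N1-C4 joins the acetyl-bearing nitrogen to the substituted alkene carbon. C3-N5 drops to a single bond, and C7-C4 drops to a single bond. The product is a neutral five-membered ring of N1, N5, C3, C7 and C4, with both formal charges gone. C4 is now a stereocentre, bearing the methoxymethyl group and one hydrogen.

In this class two molecules meet at the saddle point; level, geometries and harmonic frequencies: B3LYP-D3(BJ)/def2-SVP; ideal gases, 298.15 K, 1 atm each; barriers count from the separated molecules. This step's numbers are for its exo transition state, which lies above the endo one. Three terms lead from the electronic barrier to the free energy of activation: zero-point energy, thermal enthalpy, and minus the temperature times the entropy, each as a change. This step's barrier goes from 5.4 kcal/mol in electronic energy to 19.6 kcal/mol in free energy: by +14.2 kcal/mol. By itself the entropy term is +13.2 kcal/mol: two molecules that moved freely are one unit at the saddle point, and that motion is now vibration. Over 101 counted steps of the class: a median correction of +14.6 kcal/mol, +13.8 kcal/mol to +15.4 kcal/mol for four in five; this step's correction lies inside that range. For a further step of the class: its electronic barrier plus 14.6 kcal/mol, margin 0.8 kcal/mol: enough in at least four of five counted steps. Here: 20.0 kcal/mol by the sum, 19.6 kcal/mol by the calculation: 0.4 kcal/mol apart, inside the margin.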